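Let us put the open chain `C/[CH:2]=[CH:5]\[C:1](N)=[CH:3]\C` on the board next to the ring `C[CH:2]1[CH:5]=[C:1](N)[CH:3]1C`. The forecaster thought at once of a four-electron ring closure across the ends of a conjugated chain. It reasoned that the ring should lie above the open chain in energy, so the closure would have to pay for a twisted, partly bonded transition state and for the climb to the product as well. On that ground the forecaster expected the transition state to come late, with the new bond already fairly short. The forecaster judged that the amino group on C1 would push electron density toward C3 and could take something off the barrier. It reasoned that the methyl group on C2 would point inward in the reactive arrangement and should add to the barrier again.

Now we read the drawing for ourselves. C3 and C2 are the two ends of the four-carbon chain, and each carries a methyl group. C1 and C5 are the inner carbons, and C1 bears the amino group. C3-C2 forms, and that closes a ring of four atoms. C1-C3 drops to a single bond, C1-C5 rises to a double bond, C5-C2 drops to a single bond.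

We turn to the saddle point. The calculation gives a single imaginary frequency of 538i cm-1, and the path runs in one stage. Between the two chain ends it finds a C3-C2 distance of 2.20 Å at the transition state. In the closed ring it gives a C3-C2 distance of 1.59 Å at the product end of the path.

How far along are the bonds? A word on definitions before we go on: the bond orders are of Wiberg's kind, in the IAO basis and the charges are IAO charges. For the new bond the calculation gives a C3-C2 bond order of 0.54 at the transition state. Around the rest of the ring it gives a C1-C3 bond order of 1.28, a C1-C5 bond order of 1.47 and a C5-C2 bond order of 1.36. By that count, C3-C2 has covered 54% of the way to its product bond order.

What about the polarisation the forecaster had in mind? The calculation starts with C3 with a charge of -0.22 e at the reactant end of the path and C2 with a charge of -0.11 e. At the saddle point it has C3 with a charge of -0.16 e at the transition state and C2 with a charge of -0.08 e.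

Now we need energies, and a convention for them: barriers are counted from the minimum at the reactant end of the path; unless something else is named they are given in electronic energy, in the gas phase, at B3LYP-D3(BJ)/def2-SVP. For the closure the calculation gives a barrier of 41.6 kcal/mol in electronic energy above the minimum at the reactant end of the path at B3LYP-D3(BJ)/def2-SVP in the gas phase. For the whole step it gives a reaction energy of 6.1 kcal/mol in electronic energy between the minima at the two ends of the path at B3LYP-D3(BJ)/def2-SVP in the gas phase.

That leaves us the three guesses to go through, one at a time. On the height of the climb, the blind forecast of 43.0 kcal/mol for the barrier in electronic energy above the minimum at the reactant end of the path at B3LYP-D3(BJ)/def2-SVP in the gas phase came out 1.4 kcal/mol too high, which counts as a hit. On the distance between the chain ends, the blind forecast of 2.12 Å for C3-C2 at the transition state came out 0.08 Å too short, which counts as a hit. On where the saddle point sits along the path, the blind forecast that the transition state would be late does not hold: this is a central transition state.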